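Which groups sit on or next to the reacting atoms of this step? The step is drawn as `O=C[C:4]([CH:2]=[CH2:5])=[CH2:1].C[C:9](c1ccccc1)=[S:8]>>C[C@:9]1(c2ccccc2)[CH2:1][C:4](C=O)=[CH:2][CH2:5][S:8]1`. The step drawn here, read from left to right, is a hetero-Diels-Alder reaction of a diene with a thiocarbonyl compound.

What does the diene carry? Its four-carbon chain runs C1, C4, C2, C5, with double bonds at C1-C4 and C2-C5. C1 and C5 are the two methylene ends of the chain. A formyl group stands on C4, the inner carbon next to C1, and C4 has no hydrogen of its own. The other inner carbon, C2, carries a single hydrogen.

What does the thiocarbonyl compound carry? Its carbon, C9, bears a methyl group and a phenyl group and is double-bonded to S8. The sulfur atom S8 has no further substituent.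

Which end of the diene meets which atom of the partner? C1-C9 forms: the methylene end beside the formyl-bearing carbon binds the carbon with the methyl and phenyl groups. C5-S8 forms: the methylene end beside C2 binds the sulfur atom.

What becomes of the double bonds drawn on the left? C9-S8 drops to a single bond. C1-C4 and C2-C5 each drop to a single bond, and C4-C2 rises to a double bond.

What stands on the right? The two reactants have become one molecule, `C[C@:9]1(c2ccccc2)[CH2:1][C:4](C=O)=[CH:2][CH2:5][S:8]1`, with a six-membered ring of five carbons and one sulfur atom, running C9, C1, C4, C2, C5, S8 and back to C9. C9 now has four different substituents and is drawn as a stereocentre of one configuration.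

Both levels are run on one set of geometries, from B3LYP-D3(BJ)/def2-SVP; a reaction energy is the difference between the separate, relaxed molecules of the two sides; all energies are electronic energies in the gas phase. This step's reaction energy is -41.1 kcal/mol at M06-2X/def2-TZVP and -43.6 kcal/mol at ωB97M-V/def2-TZVP; the shift is -2.5 kcal/mol. Within the class, over 160 counted steps, the shift has a median of -2.8 kcal/mol, eight of ten from -4.3 kcal/mol to -1.4 kcal/mol; this step, one of those counted, lies inside that span. For a further step of this class, take 2.8 kcal/mol off its reaction energy at M06-2X/def2-TZVP to estimate the one at ωB97M-V/def2-TZVP, give or take 1.5 kcal/mol (how far that span reaches from its median); it is the shift's spread that the margin measures: how near either level comes to the true value is another matter; a margin of more than half the median (1.5 kcal/mol on 2.8 kcal/mol) leaves the sign of the shift settled in eight cases of ten and its size open between -4.3 kcal/mol and -1.4 kcal/mol: what carries over is which way, not how far. For this step the rule yields -41.1 kcal/mol less 2.8 kcal/mol, that is -43.9 kcal/mol, where ωB97M-V/def2-TZVP gives -43.6 kcal/mol, a gap of 0.3 kcal/mol, inside the margin; without the median shift the two values lie 2.5 kcal/mol apart.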